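`CC(C)[N:6]=[N+:2]=[N-:5].C[C:9]#[C:4]Br`

The bonds change within a ring of five atoms: N6, N2 and N5 of the azide `CC(C)[N:6]=[N+:2]=[N-:5]` and C9 and C4 of the alkyne `C[C:9]#[C:4]Br`. N6 carries the isopropyl group, C4 the bromine and C9 a methyl group. Two bonds form, N6-C4 and N5-C9, and they close the five-membered ring of `Cc1nnn(C(C)C)c1Br`. There is one saddle point on this route, yet its height can be quoted in several ways. How high is it in each kind of energy? From which starting point is it counted, and how far apart do the starting points lie?

A convention comes before any number: the level is ωB97M-V/def2-TZVP//B3LYP-D3(BJ)/def2-SVP in the gas phase and the energies are given in electronic energy, unless something else is named; a barrier is counted from the separated molecules. On these terms the calculation finds a 20.0 kcal/mol barrier in electronic energy above the separated molecules at ωB97M-V/def2-TZVP//B3LYP-D3(BJ)/def2-SVP in the gas phase.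

The kinds of energy are taken in turn, starting with the vibrational ground state: going from electronic energy to electronic energy with zero-point energy at B3LYP-D3(BJ)/def2-SVP in the gas phase moves the barrier, counted from the separated molecules, by 0.8 kcal/mol, which counts as about the same. The enthalpy of activation is the enthalpy of the transition state minus the enthalpy of the chosen starting point, each being the electronic energy with the zero-point and thermal terms added. For this step, going from electronic energy to enthalpy at B3LYP-D3(BJ)/def2-SVP in the gas phase moves the barrier, counted from the separated molecules, by 0.4 kcal/mol, which counts as about the same. The free energy comes next, and here going from electronic energy to free energy (harmonic, 1 atm) at B3LYP-D3(BJ)/def2-SVP in the gas phase raises the barrier, counted from the separated molecules, by 12.1 kcal/mol. With the other treatment of the low modes, going from electronic energy to free energy (low modes after Grimme, 1 atm) at B3LYP-D3(BJ)/def2-SVP in the gas phase raises the barrier, counted from the separated molecules, by 12.8 kcal/mol. The standard state is a further choice, and the computed value for the harmonic treatment is a 30.2 kcal/mol barrier in free energy (harmonic, 1 M) above the separated molecules at ωB97M-V/def2-TZVP//B3LYP-D3(BJ)/def2-SVP in the gas phase. Its counterpart with the low modes treated after Grimme is a 30.9 kcal/mol barrier in free energy (low modes after Grimme, 1 M) above the separated molecules at ωB97M-V/def2-TZVP//B3LYP-D3(BJ)/def2-SVP in the gas phase.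

The remaining question is the starting point of the count. Counted from the complex of the two partners, the same saddle point shows a 23.5 kcal/mol barrier in electronic energy above the complex of the two partners at ωB97M-V/def2-TZVP//B3LYP-D3(BJ)/def2-SVP in the gas phase. In free energy the optimised structures yield a 26.5 kcal/mol barrier in free energy (harmonic, 1 M) above the complex of the two partners at ωB97M-V/def2-TZVP//B3LYP-D3(BJ)/def2-SVP in the gas phase. As for the distance between the two zeros, counted from the complex of the two partners the barrier in electronic energy at B3LYP-D3(BJ)/def2-SVP in the gas phase is 5.3 kcal/mol higher than counted from the separated molecules. Keep basis-set superposition in mind: with a double-zeta basis, partners that sit close use each other's basis functions, so the complex and the saddle point both come out a few kcal/mol too low relative to the separated molecules.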